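The question: in the step `Cl[C:10]([CH:2]=[C:8]=[O:3])=[O:4].C[C:1](c1c(F)c(F)c(F)c(F)c1F)=[O:9]>>C[C@:1]1(c2c(F)c(F)c(F)c(F)c2F)[O:4][C:10](Cl)=[CH:2][C:8](=[O:3])[O:9]1`, which bonds are made and broken, and what does its barrier say about a next step of the same class? As drawn, from left to right, this step is a [4+2] cycloaddition of an alpha-oxoketene with a carbonyl compound to a 1,3-dioxin-4-one.

The bonds to be made are O4-C1 and C8-O9; no bond is drawn as broken outright, and the other changes are changes of order. C10-C2 rises to a double bond. O4-C10, C2-C8 and C1-O9 each drop to a single bond.

The ketene `[O:3]=[C:8]=[CH:2][C:10](=[O:4])Cl` is a chain of three carbons. C8 at one end is the ketene carbon, doubly bonded to both O3 and C2. C2 in the middle carries one hydrogen. C10 at the other end is the carbon of an acid chloride, carrying chlorine and doubly bonded to O4. The atoms O4, C10, C2 and C8 make up the four-atom component.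

The other molecule, `C[C:1](=[O:9])c1c(F)c(F)c(F)c(F)c1F`, is a ketone and supplies the two-atom component, C1 and O9. C1 carries a methyl group and a pentafluorophenyl ring, with O9 as its carbonyl oxygen. The two components join head to tail: O4 binds the ketone carbon C1, and the ketone oxygen O9 binds the ketene carbon C8.

What is new in `C[C@@:1]1(c2c(F)c(F)c(F)c(F)c2F)[O:9][C:8](=[O:3])[CH:2]=[C:10](Cl)[O:4]1` is a six-membered ring of C1, O4, C10, C2, C8 and O9. C1 now bears the two ring oxygens beside its methyl group and pentafluorophenyl ring, and it is a stereocentre. C10 bears chlorine, O4 and a double bond to C2, and C8 bears O9 and the carbonyl oxygen O3.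

Counted from the complex of the two partners: electronic energies, gas phase, geometries from B3LYP-D3(BJ)/def2-SVP throughout. From the separated molecules this step's barrier at B3LYP/def2-SVP reads 7.3 kcal/mol; they first bind to a complex 2.2 kcal/mol below them, and from that complex the barriers here are counted. The depth of the complex is no sharp number here: in a double-zeta basis close partners borrow each other's basis functions, and that lowers both the complex and the transition state by a few kcal/mol against the separated molecules. This step's barrier is 9.5 kcal/mol at B3LYP/def2-SVP and 11.3 kcal/mol at B3LYP-D3(BJ)/def2-SVP: it moves by +1.8 kcal/mol. The 248 steps of its class computed alike show -0.7 kcal/mol in the median for that change, eight of ten between -1.7 kcal/mol and +1.4 kcal/mol: this step lies over the upper end of that span. A next step of this class computed alike: its barrier at B3LYP/def2-SVP plus the class's median, give or take 2.1 kcal/mol, is what to expect at B3LYP-D3(BJ)/def2-SVP: it held in eight of ten or more of these steps. This step's own sum, 8.8 kcal/mol, misses its barrier at B3LYP-D3(BJ)/def2-SVP by 2.5 kcal/mol: more than the allowance; with nothing added the two barriers lie 1.8 kcal/mol apart; this step is one of the 248 steps counted.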